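In `C[CH:1]=[C:8]=O.CC(C)[C:4](C)=[C:9]=O>>CC(C)[C@:4]1(C)[C:8](=O)[C@@H:1](C)[C:9]1=O`, C1-C9 forms and C8-C4 forms, while C1-C8 drops to a single bond and C4-C9 drops to a single bond. As drawn, from left to right, this step is a [2+2] cycloaddition of two ketenes to a cyclobutane-1,3-dione. The left-hand molecule, `C[CH:1]=[C:8]=O`, is a ketene: C8 carries the oxygen and has a double bond to C1, and C1 carries one methyl group and one hydrogen. Its partner, `C[C:4](=[C:9]=O)C(C)C`, is a ketene too: C9 carries the oxygen and has a double bond to C4, and C4 carries a methyl group and an isopropyl group, with no hydrogen on it. Each molecule brings its carbon-carbon double bond to the step, while the carbon-oxygen double bonds at C8 and C9 appear in the product as they do in the ketenes. The pairing runs crosswise, with the substituted carbon of each ketene bonding to the carbonyl carbon of the other. None of the four breaks outright, so the atoms of each ketene stay joined to one another. New in `CC(C)[C@:4]1(C)[C:8](=O)[C@@H:1](C)[C:9]1=O` is a four-membered carbon ring, running C1, C8, C4, C9 and back to C1. C8 and C9 are its two carbonyl carbons, each bonded to both C1 and C4. C1 now bears its methyl group and hydrogen beside two ring bonds, and C4 bears its methyl and isopropyl groups beside two ring bonds. Both are stereocentres, each with its configuration specified in the drawn product. On geometries from B3LYP-D3(BJ)/def2-SVP throughout: electronic energies in the gas phase, with barriers from the separated molecules. At B3LYP/def2-SVP this step's barrier is 24.9 kcal/mol, at B3LYP-D3(BJ)/def2-SVP 17.6 kcal/mol: a move by -7.3 kcal/mol. Among the 99 steps of its class computed alike the median move is -6.1 kcal/mol; between -8.0 kcal/mol and -4.8 kcal/mol lie eight of ten: this step lies inside that span. A next step of this class computed alike: its barrier at B3LYP/def2-SVP plus the class's median, give or take 1.9 kcal/mol, is what to expect at B3LYP-D3(BJ)/def2-SVP: it held in eight of ten or more of these steps. Tried on this step: 18.8 kcal/mol expected, 17.6 kcal/mol found at B3LYP-D3(BJ)/def2-SVP: off by 1.2 kcal/mol, inside the allowance.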